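`[BH3-:6][NH3+:1].Clc1cccc(C[CH:9]=[O:4])c1`

H1-O4 and H6-C9 have to be made, and H1-N1 and B6-H6 have to be broken: H1 leaves nitrogen for oxygen, and H6 leaves boron for carbon. In the same change, C9-O4 drops to a single bond. The whole reaction as drawn is `[BH3-:6][NH3+:1].Clc1cccc(C[CH:9]=[O:4])c1>>[BH2:6][NH2:1].Clc1cccc(C[CH2:9][OH:4])c1`.

The molecule that gives up the two hydrogens is ammonia borane, `[BH3-:6][NH3+:1]`. It is a very small molecule with two heavy atoms, B6 and N1, joined by a single bond. B6 carries three hydrogens, H6 among them, and a formal negative charge. N1 carries three hydrogens, H1 among them, and a formal positive charge. Nothing but hydrogen sits on either atom.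

The molecule that takes them up is the aldehyde `Clc1cccc(C[CH:9]=[O:4])c1`. C9 is its carbonyl carbon, doubly bonded to O4. Besides O4, C9 carries one hydrogen of its own and a methylene group. O4 carries nothing else. The methylene group joins C9 to a six-membered benzene ring, and a chlorine sits on that ring with one ring carbon between its own carbon and the carbon that bears the methylene group.

Two products come out. The first is `[OH:4][CH2:9]Cc1cccc(Cl)c1`, a primary alcohol. C9 is now a methylene group carrying the former H6 and its original hydrogen, and O4 is a hydroxyl oxygen carrying the former H1. The original methylene group, the ring and the chlorine stand in the product exactly where they stood in the aldehyde, so a two-carbon chain now links the ring to the hydroxyl group. The second is `[BH2:6][NH2:1]`, aminoborane. B6 and N1 remain joined, each carries two hydrogens, and neither has a formal charge as drawn.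

A card of this reaction's class is counted over 43 reactions that we have computed ourselves, each with a path that joins its two ends; each is, as drawn, a transfer of two hydrogens from an amine borane to a carbonyl group; all of them pair ammonia borane or an amine borane with an aliphatic aldehyde. The level is ωB97M-V/def2-TZVP//B3LYP-D3(BJ)/def2-SVP in the gas phase, the energies are electronic, and a barrier counts from the separated molecules. The card's barriers have a median of 2.9 kcal/mol; eight of ten lie between 0.8 kcal/mol and 5.4 kcal/mol. Tried on its own members, each left out in turn, the median of the others misses the calculated barrier by 1.8 kcal/mol on the mean; 65% of these estimates lie within two kcal/mol. Left out in its turn, this reaction is given 3.2 kcal/mol. Computed for this reaction itself, the barrier is 1.3 kcal/mol. This barrier lies inside the span in which eight of ten of the card's barriers lie. The estimate is 1.9 kcal/mol too high; this miss is about as large as the card's mean error, 1.8 kcal/mol. At the saddle point, H1-O4 measures 1.33 Å to 1.41 Å in eight of ten of the card's reactions, 1.38 Å by the card's estimate and 1.38 Å in the calculation; H6-C9 measures 1.36 Å to 1.42 Å in eight of ten of the card's reactions, 1.40 Å by the card's estimate and 1.38 Å in the calculation; H1-N1 measures 1.13 Å to 1.16 Å in eight of ten of the card's reactions, 1.14 Å by the card's estimate and 1.15 Å in the calculation; B6-H6 measures 1.35 Å to 1.38 Å in eight of ten of the card's reactions, 1.37 Å by the card's estimate and 1.38 Å in the calculation. The saddle point is early, judged by how far the bond changes have come.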